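I start with what is drawn: `Br[C:3]([CH:5]=[CH2:8])=[CH2:7].CCC/[CH:2]=[N:9]/C>>CCC[C@@H:2]1[CH2:8][CH:5]=[C:3](Br)[CH2:7][N:9]1C`. Bromine sits on C3, and C3 is bonded to the methylene end C7. C5 carries one hydrogen and is bonded to the other methylene end, C8. On the second partner, C2 bears a propyl group and N9 a methyl group. I commit to the bond changes. C8-C2 forms. C7-N9 forms. C5-C3 rises to a double bond, while C2-N9, C3-C7 and C5-C8 each drop to a single bond. A six-membered ring closes, with nitrogen in it and bromine still on C3.

The step drawn here, read from left to right, is a hetero-Diels-Alder reaction of a diene with a heterodienophile.

How hard should this be? The forecaster judged the bromine a weak influence on the diene. It reasoned that the propyl and methyl groups would make the imine a reluctant electrophilic partner without an acid or a metal. The forecaster expected a thermally demanding step. And the energy released? The forecaster thought two pi bonds would be traded for two sigma bonds. It argued that the strong carbon-nitrogen pi bond and the lost diene conjugation would reduce the release of energy.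

Now I need numbers. Unless something else is named, an energy here is an electronic energy at ωB97M-V/def2-TZVP on geometries from B3LYP-D3(BJ)/def2-SVP in the gas phase and a barrier is counted from the separated molecules. I take the endo saddle point, where the reacting atoms form a ring of six atoms. The climb to it comes out as a 26.0 kcal/mol barrier at ωB97M-V/def2-TZVP//B3LYP-D3(BJ)/def2-SVP in the gas phase, in electronic energy, above the separated molecules. The blind forecast of 27.0 kcal/mol for the barrier in electronic energy above the separated molecules at ωB97M-V/def2-TZVP//B3LYP-D3(BJ)/def2-SVP in the gas phase proved 1.0 kcal/mol too high, which counts as a hit.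

That is one barrier, and I now walk through the other kinds, one at a time. Zero-point energy goes on first. That gives a 27.9 kcal/mol barrier at ωB97M-V/def2-TZVP//B3LYP-D3(BJ)/def2-SVP in the gas phase, in electronic energy with zero-point energy, above the separated molecules. Thermal terms come next. I write down a 27.2 kcal/mol barrier at ωB97M-V/def2-TZVP//B3LYP-D3(BJ)/def2-SVP in the gas phase, in enthalpy, above the separated molecules. Then comes free energy, harmonic, with the pressure standard state. This step carries a 41.3 kcal/mol barrier at ωB97M-V/def2-TZVP//B3LYP-D3(BJ)/def2-SVP in the gas phase, in free energy (harmonic, 1 atm), above the separated molecules. I switch the standard state to concentration. Now I have a 39.4 kcal/mol barrier at ωB97M-V/def2-TZVP//B3LYP-D3(BJ)/def2-SVP in the gas phase, in free energy (harmonic, 1 M), above the separated molecules.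

One more treatment remains. The low modes after Grimme place each vibration's entropy between that of a harmonic oscillator and that of a free rotor, closer to the rotor the softer the vibration, and zero-point energy and enthalpy stay harmonic. With the pressure standard state I note a 41.9 kcal/mol barrier at ωB97M-V/def2-TZVP//B3LYP-D3(BJ)/def2-SVP in the gas phase, in free energy (low modes after Grimme, 1 atm), above the separated molecules. With the concentration standard state I note a 40.0 kcal/mol barrier at ωB97M-V/def2-TZVP//B3LYP-D3(BJ)/def2-SVP in the gas phase, in free energy (low modes after Grimme, 1 M), above the separated molecules.

Where does the step lead? The path ends with a reaction energy of -32.5 kcal/mol at ωB97M-V/def2-TZVP//B3LYP-D3(BJ)/def2-SVP in the gas phase, in electronic energy, between the minima at the two ends of the path. The geometry method gives a reaction energy of -32.3 kcal/mol at B3LYP-D3(BJ)/def2-SVP in the gas phase, in electronic energy, between the minima at the two ends of the path. I also write down a reaction energy of -34.6 kcal/mol at ωB97M-V/def2-TZVP//B3LYP-D3(BJ)/def2-SVP in the gas phase, in electronic energy, between the separate, relaxed molecules of the two sides. The blind forecast of -31.0 kcal/mol for the reaction energy in electronic energy between the separate, relaxed molecules of the two sides at ωB97M-V/def2-TZVP//B3LYP-D3(BJ)/def2-SVP in the gas phase proved 3.6 kcal/mol too high.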